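`CC(=O)OC1(OC(C)=O)C[C:4]([C:9](=[O:2])[O-:7])([N+:5](=[O:1])[O-:3])C1`

Start with what the drawing settles. C4 belongs to a four-membered ring, and besides its two ring neighbours it carries two groups: a nitro group through N5 and a carboxylate through C9, whose O7 bears a negative charge. The one ring carbon not bonded to C4 holds two acetoxy groups. The reaction as drawn is `CC(=O)OC1(OC(C)=O)C[C:4]([C:9](=[O:2])[O-:7])([N+:5](=[O:1])[O-:3])C1>>CC(=O)OC1(OC(C)=O)C[C:4](=[N+:5]([O-:1])[O-:3])C1.[C:9](=[O:2])=[O:7]`. The step drawn here, read from left to right, is a loss of carbon dioxide from a nitroacetate anion.

What changes on paper? C4-C9 breaks, and C9 leaves with O2 and O7 as carbon dioxide. O7-C9 rises to a double bond. C4-N5 rises to a double bond and N5-O1 drops to a single bond, so O1 and O3 each carry a negative charge in the ring product.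

None of this says what the step costs. Two things have to be known: how high the saddle point lies, and where the products end up. The forecaster reasoned that the nitro group would take up the electron pair left on C4 and spread the charge over O1 and O3. It expected C4-C9 to stretch substantially before the charge passed over. For the overall energy, the forecaster argued that one strong single bond would be traded for a delocalized anion and a separate neutral molecule. It expected the products to lie above the reactant, with no entropic credit to offset the cost.

Before any height means anything, the terms of the count must be fixed: what follows is electronic energy at ωB97M-V/def2-TZVP on geometries from B3LYP-D3(BJ)/ma-def2-SVP (with p functions on hydrogen) in a conductor-like polarizable continuum model of water, with each barrier counted from the reactant at its lowest located minimum, wherever nothing else is named; the geometries were optimised in that medium too. On that footing the saddle point stands at a 19.2 kcal/mol barrier at ωB97M-V/def2-TZVP//B3LYP-D3(BJ)/ma-def2-SVP (with p functions on hydrogen) in a conductor-like polarizable continuum model of water, in electronic energy, above the reactant at its lowest located minimum. As to that height, the blind forecast of 22.0 kcal/mol for the barrier in electronic energy above the reactant at its lowest located minimum at ωB97M-V/def2-TZVP//B3LYP-D3(BJ)/ma-def2-SVP (with p functions on hydrogen) in a conductor-like polarizable continuum model of water proved 2.8 kcal/mol too high.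

But is a bare electronic energy the quantity to trust? With zero-point energy included, the calculation has a 17.2 kcal/mol barrier at ωB97M-V/def2-TZVP//B3LYP-D3(BJ)/ma-def2-SVP (with p functions on hydrogen) in a conductor-like polarizable continuum model of water, in electronic energy with zero-point energy, above the reactant at its lowest located minimum. Enthalpy brings a 17.5 kcal/mol barrier at ωB97M-V/def2-TZVP//B3LYP-D3(BJ)/ma-def2-SVP (with p functions on hydrogen) in a conductor-like polarizable continuum model of water, in enthalpy, above the reactant at its lowest located minimum. The next kind of energy is free energy, where the harmonic treatment yields a 16.7 kcal/mol barrier at ωB97M-V/def2-TZVP//B3LYP-D3(BJ)/ma-def2-SVP (with p functions on hydrogen) in a conductor-like polarizable continuum model of water, in free energy (harmonic, 1 atm), above the reactant at its lowest located minimum.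

What of the soft vibrations? The treatment of low modes after Grimme gives each vibration an entropy between that of a harmonic oscillator and that of a free rotor, closer to the rotor the softer the vibration, while zero-point energy and enthalpy stay harmonic. That treatment gives a 16.8 kcal/mol barrier at ωB97M-V/def2-TZVP//B3LYP-D3(BJ)/ma-def2-SVP (with p functions on hydrogen) in a conductor-like polarizable continuum model of water, in free energy (low modes after Grimme, 1 atm), above the reactant at its lowest located minimum. Does the standard state matter? The harmonic figure becomes a 16.7 kcal/mol barrier at ωB97M-V/def2-TZVP//B3LYP-D3(BJ)/ma-def2-SVP (with p functions on hydrogen) in a conductor-like polarizable continuum model of water, in free energy (harmonic, 1 M), above the reactant at its lowest located minimum, and the low-mode figure becomes a 16.8 kcal/mol barrier at ωB97M-V/def2-TZVP//B3LYP-D3(BJ)/ma-def2-SVP (with p functions on hydrogen) in a conductor-like polarizable continuum model of water, in free energy (low modes after Grimme, 1 M), above the reactant at its lowest located minimum.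

One more question concerns the zero of the count, since the path has a minimum of its own at its reactant end. From there the saddle point stands at a 19.1 kcal/mol barrier at ωB97M-V/def2-TZVP//B3LYP-D3(BJ)/ma-def2-SVP (with p functions on hydrogen) in a conductor-like polarizable continuum model of water, in electronic energy, above the minimum at the reactant end of the path.

Where does the step lead? The path shows a reaction energy of 13.1 kcal/mol at ωB97M-V/def2-TZVP//B3LYP-D3(BJ)/ma-def2-SVP (with p functions on hydrogen) in a conductor-like polarizable continuum model of water, in electronic energy, between the minima at the two ends of the path. The path also shows a reaction energy of 10.7 kcal/mol at B3LYP-D3(BJ)/ma-def2-SVP (with p functions on hydrogen) in a conductor-like polarizable continuum model of water, in electronic energy, between the minima at the two ends of the path. The products show a reaction energy of 17.2 kcal/mol at ωB97M-V/def2-TZVP//B3LYP-D3(BJ)/ma-def2-SVP (with p functions on hydrogen) in a conductor-like polarizable continuum model of water, in electronic energy, between the separate, relaxed molecules of the two sides. The blind forecast of 3.0 kcal/mol for the reaction energy in electronic energy between the separate, relaxed molecules of the two sides at ωB97M-V/def2-TZVP//B3LYP-D3(BJ)/ma-def2-SVP (with p functions on hydrogen) in a conductor-like polarizable continuum model of water proved 14.2 kcal/mol too low.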